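In the reaction `[CH2:2]=[S+:9][O-:1].C/[CH:4]=[CH:7]\C=O>>C[C@H:4]1[O:1][S:9][CH2:2][C@H:7]1C=O`, which bonds change, what do the two molecules turn into, and how far does the barrier differ from one calculation to the next?

Start with the bonds. Two bonds have to be made, C2-C7 and O1-C4. C2-S9 drops to a single bond, and C7-C4 drops to a single bond. S9-O1 is drawn single on both sides of the arrow. Nothing comes apart as drawn: every atom stays joined to the neighbours it began with.

Now look at each molecule in turn. The sulfur-containing one is a chain of three atoms. C2 is a methylene end, double-bonded to S9. S9 bears a formal plus charge and is singly bonded to O1, which bears a formal minus charge. So the chain has a carbon end and an oxygen end, with sulfur in the middle. The other molecule carries the double bond C7-C4. The methyl group stands on C4 and the formyl group on C7, and these two groups are drawn cis across the double bond.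

The labels tell us how the ends meet. The carbon end C2 joins C7, the carbon with the formyl group. The oxygen end O1 joins C4, the carbon with the methyl group. C2-C7 and O1-C4 form in the same step. The drawn product is a five-membered ring running O1, S9, C2, C7, C4 and back to O1. Its sulfur is neutral as drawn and sits between O1 and C2 with two single bonds. The formal charges of the chain are gone. C4 and C7 are stereocentres in the product as drawn, and the formyl group keeps its carbon-oxygen double bond. At the saddle point the reacting atoms form a ring of five atoms, and the shape is exo, with the formyl group turned s-cis to the reacting double bond.

Energies are electronic, at B3LYP-D3(BJ)/def2-SVP; the barrier is counted from the complex of the two partners; each number in a solvent rests on single points at the gas-phase geometries and is set against the gas phase; 0.5 kcal/mol or less counts as about the same. The calculation gives this step a barrier of 14.8 kcal/mol in the gas phase. Acetonitrile lowers the barrier by 0.6 kcal/mol in the conductor-like model and lowers it by 1.6 kcal/mol in SMD. Toluene lowers the barrier by 0.3 kcal/mol in the conductor-like model and lowers it by 1.1 kcal/mol in SMD: the first counts as about the same as in the gas phase. In the conductor-like model the barrier comes out about the same in acetonitrile and in toluene: 0.3 kcal/mol apart. The charges are IAO charges. The labelled atoms are O1, S9 and C2 of the three-atom chain and C4 and C7 of the double bond: C2-C7 and O1-C4 form at them, C2-S9 and C7-C4 each drop to a single bond, and S9-O1 is drawn single on both sides. The labelled atoms bear 0.44 e less charge, whatever its sign, at the transition state than at the reactant end of the path. In every 100 steps computed alike whose labelled atoms bear over 0.10 e less charge, signs aside, at the transition state, acetonitrile in the conductor-like model lowers the barrier in 31, raises it in 34 and leaves it about the same in 35: this step belongs to the 31 with the lower barrier; in SMD acetonitrile lowers this step's barrier. With the geometries unchanged, a better level, ωB97M-V/def2-TZVP, gives this step a gas-phase barrier of 22.1 kcal/mol.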